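Let us start with the bonds, and you can follow them by label on `O=[CH:6][C@H:3]1C[C@H:4]1[C:2]#[N:7]>>O=[C:6]=[CH:3]C[CH:4]=[C:2]=[NH:7]`. One new bond, N7-H6, forms. Two bonds, C6-H6 and C3-C4, break. What does that mean for the skeleton? H6 is the hydrogen of the aldehyde group on C6, and N7 is the nitrogen of the cyano group, so the hydrogen passes from one substituent to the other. C3 and C4 are the two substituted carbons of a three-membered ring, so that ring opens.

Now read the rest off the drawing. C6-C3 rises to a double bond, and C6 keeps its oxygen. C4-C2 rises to a double bond as well. C2-N7, drawn triple in `[N:7]#[C:2][C@@H:4]1C[C@@H:3]1[CH:6]=O`, is drawn double in `[NH:7]=[C:2]=[CH:4]C[CH:3]=[C:6]=O`. The methylene carbon that was the third ring member stays where it was, between C3 and C4, and joins the two cumulated ends of the open chain.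

How are the reacting atoms arranged at the saddle point? They form a ring of six atoms: H6, C6, C3, C4, C2 and N7.

Here is what is open. How high is the barrier of this step? How does the product compare in energy with the reactant? And how does each number depend on the level that is named beside it?

You need a convention at this point: what follows is electronic energy at B3LYP-D3(BJ)/def2-SVP in the gas phase wherever nothing else is named, with each barrier counted from the minimum at the reactant end of the path. The saddle point and the minima on both sides were optimised at that level; every other level is a single point on those geometries. The optimisation yields a 61.2 kcal/mol barrier in electronic energy above the minimum at the reactant end of the path at B3LYP-D3(BJ)/def2-SVP in the gas phase. Across the step you have a reaction energy in electronic energy between the minima at the two ends of the path at B3LYP-D3(BJ)/def2-SVP in the gas phase that comes to 16.1 kcal/mol.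

What is left once the dispersion term is taken away? You get a 62.6 kcal/mol barrier in electronic energy above the minimum at the reactant end of the path at B3LYP/def2-SVP//B3LYP-D3(BJ)/def2-SVP in the gas phase. Stated as a shift, at B3LYP-D3(BJ)/def2-SVP, in electronic energy, the D3(BJ) dispersion term lowers the barrier, counted from the minimum at the reactant end of the path, by 1.4 kcal/mol. For the two ends, the same level gives a reaction energy in electronic energy between the minima at the two ends of the path at B3LYP/def2-SVP//B3LYP-D3(BJ)/def2-SVP in the gas phase that comes to 15.7 kcal/mol.

Next in line, the calculation finds a 72.4 kcal/mol barrier in electronic energy above the minimum at the reactant end of the path at M06-2X/def2-TZVP//B3LYP-D3(BJ)/def2-SVP in the gas phase. As for the shift, going from B3LYP-D3(BJ)/def2-SVP to M06-2X/def2-TZVP//B3LYP-D3(BJ)/def2-SVP, in electronic energy in the gas phase, raises the barrier, counted from the minimum at the reactant end of the path, by 11.3 kcal/mol. The two minima are separated by a reaction energy in electronic energy between the minima at the two ends of the path at M06-2X/def2-TZVP//B3LYP-D3(BJ)/def2-SVP in the gas phase that comes to 20.6 kcal/mol.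

And the remaining level? There the result is a 71.1 kcal/mol barrier in electronic energy above the minimum at the reactant end of the path at ωB97M-V/def2-TZVP//B3LYP-D3(BJ)/def2-SVP in the gas phase. Beside it stands a reaction energy in electronic energy between the minima at the two ends of the path at ωB97M-V/def2-TZVP//B3LYP-D3(BJ)/def2-SVP in the gas phase that comes to 19.2 kcal/mol. Against the geometry's own level, going from B3LYP-D3(BJ)/def2-SVP to ωB97M-V/def2-TZVP//B3LYP-D3(BJ)/def2-SVP, in electronic energy in the gas phase, raises the barrier, counted from the minimum at the reactant end of the path, by 10.0 kcal/mol.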